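`O=C(C(F)(F)F)[C:9]1=[C:4](Cl)[C@@H:5]2CC[C@H:6]1[C:8]2=[O:3]`

What can be read off the drawing alone? C4 carries a chlorine atom, C9 carries the trifluoroacetyl group, and a double bond joins C4 and C9. C5 is bonded to C4 and C6 is bonded to C9, and each of these two carbons bears one hydrogen. The ketone carbon C8, double-bonded to O3, bridges C5 and C6, and two methylene groups link C5 and C6 on the other side.

The step as drawn is `O=C(C(F)(F)F)[C:9]1=[C:4](Cl)[C@@H:5]2CC[C@H:6]1[C:8]2=[O:3]>>[O+:3]#[C-:8].O=C(C(F)(F)F)[C:9]1=[CH:6]CC[CH:5]=[C:4]1Cl`. As drawn, from left to right, this step is a cheletropic loss of carbon monoxide from a cyclic ketone to a diene. Comparing the two sides, C5-C8 and C6-C8 break, and C8 leaves with O3 as carbon monoxide. C5-C4 rises to a double bond, C9-C6 rises to a double bond, C8-O3 rises to a triple bond, and C4-C9 drops to a single bond. The ring that stays behind keeps the chlorine atom on C4 and the trifluoroacetyl group on C9. The drawing alone gives no height, no position and no sequence for these changes.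

What would one expect from these structures? The forecaster reasoned that the departing bridge would take its electron pair along and leave the carbons at its two ends electron-poor. It argued, mistakenly, that the chlorine on C4 could donate lone-pair density toward an electron-poor C5; in fact the chlorine would sit on the middle carbon of an allyl unit, where it cannot relieve the deficiency by resonance. The forecaster thought that such a deficiency would be tolerated worse beside the trifluoroacetyl group on C9. The forecaster concluded that C5-C8 would change before C6-C8. The forecaster reasoned that no intermediate would form with one of these bonds cleaved and the other intact, so the path should run in one stage. The forecaster pictured a central transition state, with the diene still unfinished. It reasoned that the conjugated diene and the very stable departing diatomic would lower the barrier compared with an ordinary ketone fragmentation.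

Those are expectations, and each one needs a test from the calculation. The ground rules come ahead of any test. To judge a height on this path, its terms have to be fixed: the level is B3LYP-D3(BJ)/def2-SVP in the gas phase and the energies are given in electronic energy, unless something else is named; a barrier is counted from the minimum at the reactant end of the path. To judge how far a bond has changed, a second term is needed: by bond order is meant the Wiberg bond order in the IAO basis, by charge the IAO charge.

How many saddle points lie between the two ends, and does anything stop on the way? The blind forecast that the path would run in one stage holds: the path has a single stage.

Now the walk along the path can begin. Take a point on the way up to the summit, and watch the pair of bonds that hold C8. There, 49% into the stretch of the path in which the bonds change, the electronic energy at B3LYP-D3(BJ)/def2-SVP in the gas phase stands at 34.6 kcal/mol above the minimum at the reactant end of the path; C5-C8 is 2.25 Å long (bond order 0.34), C6-C8 is 1.90 Å long (0.56).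

Where exactly is the summit? The transition state lies at 55% of the stretch of the path in which the bonds change. How should that position be read? The blind forecast that the transition state would be central does not hold: judged by how far the bond changes have come, the transition state is late.

How high is the summit? The calculation arrives at a 35.5 kcal/mol barrier in electronic energy above the minimum at the reactant end of the path at B3LYP-D3(BJ)/def2-SVP in the gas phase. As a check, the same summit carries a 38.0 kcal/mol barrier in electronic energy above the minimum at the reactant end of the path at ωB97M-V/def2-TZVP//B3LYP-D3(BJ)/def2-SVP in the gas phase. On the height, the blind forecast of 27.0 kcal/mol for the barrier in electronic energy above the minimum at the reactant end of the path at B3LYP-D3(BJ)/def2-SVP in the gas phase was 8.5 kcal/mol too low.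

What separates the two bonds to C8 at the summit? C5-C8 is further along than C6-C8 at the transition state. And across the whole stretch, where does each bond reach its midpoint? C5-C8 is half changed at 39% of the stretch of the path in which the bonds change, and C6-C8 is half changed at 55% of that stretch. Does this settle their sequence? The blind forecast that C5-C8 would change before C6-C8 along the path has the numbers leaning its way: they put C5-C8 ahead, though not by enough on every measure for a firm call.

One question is left: what remains of the bonds to C8 on the far side of the summit? C8 is the atom to watch again: 96% into the stretch of the path in which the bonds change, the electronic energy at B3LYP-D3(BJ)/def2-SVP in the gas phase stands at 22.7 kcal/mol above the minimum at the reactant end of the path; C5-C8 is 2.72 Å long (bond order 0.04), C6-C8 is 2.52 Å long (0.07). The point at 96% of that stretch is not the path's end: its energy stands 11.3 kcal/mol above the minimum at the product end of the path. The step as a whole carries a reaction energy in electronic energy between the minima at the two ends of the path at B3LYP-D3(BJ)/def2-SVP in the gas phase that comes to 11.4 kcal/mol.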